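`C[Si](C)(C)[CH2:4][C:3](=O)[N:8]=[N+:1]=[N-:9]>>C[Si](C)(C)[CH2:4][N:8]=[C:3]=O.[N:1]#[N:9]`

`C[CH2:4][C:3](=O)[N:8]=[N+:1]=[N-:9]>>C[CH2:4][N:8]=[C:3]=O.[N:1]#[N:9]`

The two reactions shown share their class: either one, taken from left to right as drawn, is a Curtius rearrangement.

Both the (trimethylsilyl)methyl member and the ethyl member have the same reacting end on the left-hand side: a single acyl azide, in which C3 bears a double-bonded oxygen and is joined to C4 and to the chain N8, N1, N9. Each right-hand side holds two molecules: an isocyanate and a nitrogen molecule made up of N1 and N9. The bond C4-N8 forms, and C4-C3 and N8-N1 break. C3-N8 rises to a double bond, and N1-N9 rises to a triple bond. The one group changed from member to member is the group that holds C4: (trimethylsilyl)methyl in one, ethyl in the other. On the left-hand side it is attached to C3 through C4, and on the right-hand side to N8 through C4, an atom whose bonds change. The two groups share that methylene carbon. C4 bears a trimethylsilyl group in the (trimethylsilyl)methyl member and a methyl group in the ethyl member. That differing part sits next to C4 on both sides, with C4 between it and C3 on the left-hand side and between it and N8 on the right-hand side.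

The level B3LYP-D3(BJ)/def2-SVP and the gas phase are common to the four reaction energies; right-hand side less left-hand side, taken between the separate, relaxed molecules of the two sides: that is either member's reaction energy; neither kind of energy has structures of its own: structures and harmonic frequencies are those of B3LYP-D3(BJ)/def2-SVP; a difference of 1.0 kcal/mol or less is too close to call; above that, the lower reaction energy is the more negative or less positive one; the zero-point-corrected energy of a molecule is its electronic energy together with what its harmonic vibrations hold at absolute zero.

The (trimethylsilyl)methyl member has a reaction energy of -38.2 kcal/mol in electronic energy, the ethyl member one of -43.0 kcal/mol: a difference of 4.8 kcal/mol, and the ethyl member lies lower.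

For the reaction energy in the zero-point-corrected energy the calculation returns -40.9 kcal/mol for the (trimethylsilyl)methyl member and -45.4 kcal/mol for the ethyl member: the ethyl member is lower in reaction energy by 4.5 kcal/mol.

Subtracting the (trimethylsilyl)methyl member's reaction energy from the ethyl member's gives the energy of a formal exchange: the ethyl member's reaction forwards, the (trimethylsilyl)methyl member's backwards.

Between electronic energy and the zero-point-corrected energy the shifts in reaction energy are -2.7 kcal/mol for the (trimethylsilyl)methyl member, -2.4 kcal/mol for the ethyl member; with its sign, the difference is -4.8 kcal/mol before and -4.5 kcal/mol after the change, 0.3 kcal/mol apart.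

For this class the count runs over 297 pairs, which draw on 203 reactions: the median shift of a reaction energy is 2.6 kcal/mol in size, the median change of a difference 0.1 kcal/mol; eight in ten differences change by 0.2 kcal/mol or less; a lower member is named in electronic energy in 148 pairs; in the zero-point-corrected energy that member stays lower in 138, gives way in none, and the call is too close in 10; this pair is part of that count.

If a further pair from the class is to be judged, the difference in the zero-point-corrected energy can be put equal to the one in electronic energy, a rule that is off by 0.2 kcal/mol or less eight times out of ten; of the 148 ranked pairs the ranking survives in 138; for a single reaction energy the median shift is 2.6 kcal/mol, two times the difference's 0.1 kcal/mol or more; agreement between the two settings is counted; the accuracy of the harmonic treatment is a separate matter.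

Carried over unchanged, this pair's difference would be off by 0.3 kcal/mol, outside the 0.2 kcal/mol allowed; in electronic energy as in the zero-point-corrected energy, the lower reaction energy belongs to the ethyl member.

How often such an estimate holds was counted on some computed cases of the class; for further cases it may hold less often.

With the geometries unchanged, a better level, ωB97M-V/def2-TZVP, gives electronic reaction energies of -46.6 kcal/mol for the (trimethylsilyl)methyl member and -51.8 kcal/mol for the ethyl member.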